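Student: Looking only at the drawn structures, how high is the barrier for taking dihydrogen off this methyl group, and what does the saddle point look like?

Let us begin with what a forecaster could see and what stayed hidden. Visible were the drawn structures, the reactant `[H]/N=C\[C:7](C)=[N:1]/[CH3:6]` and the two products `[H]/N=C\[C:7](C)=[N+:1]=[CH-:6]` and `[H][H]`, and the list of changing bonds. In the reactant C6 is a methyl carbon bonded to N1 and carrying H6a and H6b. Between reactant and products C6-H6a breaks, C6-H6b breaks and H6a-H6b forms, and the reacting atoms C6, H6a and H6b make a ring of three atoms at the saddle point. In the drawn product C6 bears a formal negative charge and N1 a formal positive one. Hidden from the forecaster was every number of the calculation.

From this the forecaster reasoned that two strong bonds to hydrogen would be given up for one new bond plus some help from nitrogen. It therefore expected a product of very high energy. The forecaster assumed that putting dihydrogen back onto C6 would cost a moderate barrier of its own, and it expected the forward barrier to be the uphill energy plus that cost. The forecaster argued that so steep a climb should give a late transition state, one that would look like the products. On the geometry, the forecaster pictured an unsymmetrical departure, in which one hydrogen would stay close to C6 and the other would sit further out. The forecaster thought the structures gave little to tell the two apart, and it guessed H6a as the stretched one and H6b as the one kept near carbon.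

Bond orders (Wiberg, IAO basis) and IAO charges are ours, at B3LYP-D3(BJ)/def2-SVP on the geometries of the RGD1 data set. The saddle point and the energies are that set's own: electronic energies at B3LYP-D3/TZVP in the gas phase, each side as the set optimised it, each molecule on its own. The set assigned the saddle point to this reaction with a trained classifier, and it reports no path followed from it at a DFT level.

Now the geometry of the three-atom ring. The optimised saddle point has H6a-H6b measuring 0.90 Å at the transition state. For the bond from carbon to H6a, the structure shows C6-H6a measuring 1.29 Å, and the forecast of 1.70 Å for C6-H6a was 0.41 Å too long. Its partner on the same carbon comes out with C6-H6b measuring 1.71 Å. The forecast of 1.30 Å for C6-H6b was 0.41 Å too short.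

The bond orders say how far each bond has changed in this one picture. Here H6a-H6b stands at 43% of its change in bond order, and C6-H6a stands at 46% of its change in bond order. For the remaining bond, C6-H6b stands at 61% of its change in bond order. Over the set, on average the three forming and breaking bonds stand at 50% of their change in bond order. On the look of the saddle point: the blind forecast that the transition state would be late does not hold: the transition state is central.

The energies come next. In the calculation the two sides are separated by a 51.7 kcal/mol reaction energy. The way back has a 29.6 kcal/mol reverse barrier above the separate products. In the forward direction the calculation finds an 81.3 kcal/mol barrier above the reactant; the blind forecast of 100.0 kcal/mol for the barrier was 18.7 kcal/mol too high.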